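`O=[N+]([O-])[C:3]1=[CH:6][C:8](=O)[CH2:2]1`

Note to self, start with the drawing. A nitro group sits on C3, and C8 carries the carbonyl oxygen; C6 bears one hydrogen and C2 two. As drawn: `O=[N+]([O-])[C:3]1=[CH:6][C:8](=O)[CH2:2]1>>O=[N+]([O-])[C:3]([CH:6]=[C:8]=O)=[CH2:2]`. As drawn, from left to right, this step is an electrocyclic ring opening of a cyclobutenone to a vinylketene. The left side is one molecule, a four-membered ring holding a ketone and a carbon-carbon double bond. The right side is also one molecule, an open chain with a ketene at one end and a methylene end at the other. The bond that breaks is C8-C2, the ring bond joining the carbonyl carbon to the methylene carbon. The product side has no new connection between atoms; what is new there is double bonds between atoms already joined. C8-C6 rises to a double bond, giving C8 double bonds to C6 and to its oxygen. C3-C2 rises to a double bond, with C2 as the methylene end and C3 as the chain carbon holding the nitro group. C6-C3 drops to a single bond. Everything here is at B3LYP-D3(BJ)/def2-SVP in the gas phase, the geometries and harmonic frequencies too; for both reaction energies the reactant side's energy is taken off the product side's: a difference between the reactant and the product, each at its lowest located minimum; in this class one molecule becomes another; 298.15 K, every species an ideal gas at 1 atm. This step's reaction energy is -14.0 kcal/mol in electronic energy and -14.7 kcal/mol in free energy: a correction of -0.7 kcal/mol. By itself the entropy term is -0.2 kcal/mol: no molecule is gained or lost, so little free motion is traded for vibration or back; zero-point energy and thermal enthalpy make up the other -0.5 kcal/mol of the correction. Over 14,077 computed steps of every class in which one molecule becomes another (up to 26 non-hydrogen atoms), the corrections have their median at 0.0 kcal/mol; -1.7 kcal/mol to +2.8 kcal/mol holds four in five; so a step of no known class is estimated by its electronic reaction energy unchanged, with 2.8 kcal/mol as the margin. In this class by itself 919 steps are counted: a median correction of -1.8 kcal/mol, with four in five from -2.7 kcal/mol to -0.9 kcal/mol; this step's own correction lies over that range. On a further step of the class the estimate of the reaction energy in free energy is its electronic reaction energy less 1.8 kcal/mol, give or take 0.9 kcal/mol, that range's farthest reach from its median; the two margins come from how far the corrections scatter; the error of the level itself is in neither. On this step the coarser rule adds nothing: -14.0 kcal/mol against -14.7 kcal/mol computed, 0.7 kcal/mol apart, inside the coarser rule's margin of 2.8 kcal/mol. With the class's median instead, -14.0 kcal/mol less 1.8 kcal/mol makes -15.8 kcal/mol, 1.1 kcal/mol away from the computed -14.7 kcal/mol, outside the class's margin of 0.9 kcal/mol; of the two the rule by the count of molecules lands nearer.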